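`C[C:6]#[N+:9][CH2-:2].N#CC[CH:5]=[CH2:3]>>C[C:6]1=[N:9][CH2:2][C@H:5](CC#N)[CH2:3]1`

`C[C:6]#[N+:9][CH2-:2].COC(=O)O[CH:5]=[CH2:3]>>COC(=O)O[C@H:5]1[CH2:2][N:9]=[C:6](C)[CH2:3]1`

Each of the two reactions drawn here, read from left to right, is a 1,3-dipolar cycloaddition of a nitrile ylide to an alkene.

The cyanomethyl member and the methoxycarbonyloxy member start from the same nitrile ylide, a three-atom chain running C6, N9, C2. A methyl group sits on C6, and C2 is a methylene end. As drawn, N9 carries the positive charge and C2 the negative one. The partner in each case is a terminal alkene, with C3 as its methylene end and C5 as its substituted carbon. The bond changes are also shared: C6-C3 forms, C2-C5 forms, C6-N9 drops from a triple to a double bond, and C3-C5 drops to a single bond. No bond breaks as drawn. The one group that is changed sits on C5, an atom that gains a bond. In the cyanomethyl member, C5 carries a methylene carbon bearing a cyano group. In the methoxycarbonyloxy member, C5 carries an oxygen, and that oxygen is joined to a carbonyl carbon bearing a methoxy group. Each product is a five-membered ring of C6, N9, C2, C5 and C3, with a carbon-nitrogen double bond in the ring and the methyl group still on C6. C5 holds the changed group and is a stereocentre in each product.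

Every barrier below is an electronic energy in the gas phase; both levels use one set of geometries, optimised at B3LYP-D3(BJ)/def2-SVP; either member's barrier starts from the separated molecules; a gap is called only where it is larger than 1.0 kcal/mol.

At M06-2X/def2-TZVP, the cyanomethyl member has a barrier of 3.7 kcal/mol and the methoxycarbonyloxy member one of 5.9 kcal/mol; the gap is 2.2 kcal/mol, and the lower barrier is the cyanomethyl member's.

The cyanomethyl member comes to a barrier of 3.8 kcal/mol at ωB97M-V/def2-TZVP, the methoxycarbonyloxy member to one of 6.0 kcal/mol: the cyanomethyl member has the lower barrier, by 2.2 kcal/mol.

The cyanomethyl member's barrier moves by +0.1 kcal/mol from M06-2X/def2-TZVP to ωB97M-V/def2-TZVP, the methoxycarbonyloxy member's by +0.1 kcal/mol: taken as the methoxycarbonyloxy member's barrier less the cyanomethyl member's, the gap is +2.2 kcal/mol before the change and after, the same to the tenth.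

Across 177 counted pairs of 187 reactions in this class, a single barrier moves by a median of 0.2 kcal/mol, the gap of a pair by a median of 0.2 kcal/mol, signs left aside; eight of ten gaps stay within 0.4 kcal/mol; of the 133 pairs with a called gap at M06-2X/def2-TZVP the order is the same at ωB97M-V/def2-TZVP for 129, the other way round for none and too close to call for 4; this pair is one of those counted.

If a further pair of this class is in question, the gap at M06-2X/def2-TZVP carries over to ωB97M-V/def2-TZVP as it is, within 0.4 kcal/mol in eight cases of ten; a barrier by itself moves by 0.2 kcal/mol in the median, no further than a gap (0.2 kcal/mol); none of these numbers says how accurate either level is.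

Here the gap moves by 0.0 kcal/mol, which is within the allowance of 0.4 kcal/mol; the order of the two holds, with the cyanomethyl member the lower at M06-2X/def2-TZVP as at ωB97M-V/def2-TZVP.

How often such an estimate holds was counted on some computed cases of the class; for further cases it may hold less often.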